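The bonds to make and break, by their atom labels, can be read straight from the reaction as drawn: `C[Se@@:6](=[O:9])[C@@:8](C)(C=O)[CH3:4]>>C[Se:6][OH:9].C[C:8](C=O)=[CH2:4]`. The step drawn here, read from left to right, is a selenoxide syn elimination. On the make side stands one bond, H4-O9. On the break side stand two, H4-C4 and C8-Se6. Two further bonds keep their atoms and change order: C4-C8 rises to a double bond, and Se6-O9 drops to a single bond.

The starting material is `C[Se@@](=O)C(C)(C)C=O`, a small molecule with one selenium atom. Se6 carries a methyl group, the oxygen O9 through a double bond as drawn, and the carbon C8. The drawing also gives Se6 a defined configuration. C8 is a quaternary carbon: it bears Se6, a formyl group and two methyl groups, and one of those methyl groups is C4. H4 is one of the three hydrogens on C4. C8 holds no hydrogen of its own. The formyl group appears on both sides of the reaction with its carbon-oxygen double bond as drawn, and none of its bonds stands among those that change.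

Se6 and C4 are both attached to C8, which gives a chain running O9, Se6, C8, C4, H4. At the saddle point these reacting atoms form a ring of five atoms.

Two molecules leave the step. In `C[Se:6][OH:9]` the new bond is H4-O9: Se6 now bears the methyl group and a hydroxyl oxygen. In `[CH2:4]=[C:8](C)C=O` the new feature is a carbon-carbon double bond: C4 is now a methylene end, and C8 bears the remaining methyl group and the formyl group.

On geometries from B3LYP-D3(BJ)/def2-SVP throughout: electronic energies in the gas phase, with barriers from the reactant at its lowest located minimum. From M06-2X/def2-TZVP to ωB97M-V/def2-TZVP this step's barrier goes from 22.1 kcal/mol to 22.6 kcal/mol: by +0.5 kcal/mol. The 64 steps of its class computed alike show +0.8 kcal/mol in the median for that change, eight of ten between +0.4 kcal/mol and +1.1 kcal/mol: this step lies inside that span. In eight of ten or more of these steps the class's median, added to the barrier at M06-2X/def2-TZVP, gave the barrier at ωB97M-V/def2-TZVP to within 0.4 kcal/mol: on a next step of the class computed alike allow for that much. For this step the sum is 22.9 kcal/mol and the barrier at ωB97M-V/def2-TZVP 22.6 kcal/mol: 0.3 kcal/mol apart, within the allowance; without the median added the miss is 0.5 kcal/mol; this step is one of the 64 steps counted.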